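Which bonds have to be made and broken in `FC/[C:1](=[O+:9]/[O-:5])[CH2:2]F>>FC/[C:1]([O:9][OH:5])=[CH:2]\F`? H2-O5 forms. H2-C2 breaks. As drawn, from left to right, this step is a 1,4-shift of a hydrogen from the syn alkyl group of a carbonyl oxide to its end oxygen. What do you have on the left? A carbonyl oxide whose central carbon C1 carries a fluoromethyl group, the carbon C2 and a double bond to O9. O9 bears the positive formal charge, and the end oxygen O5, bonded to O9, bears the negative one. And C2? It bears a fluorine and two hydrogens, H2 among them. What else changes in the drawing? C2-C1 rises to a double bond, and C1-O9 drops to a single bond. What is new on the right? You now have a hydroperoxide group on C1, with the former H2 on O5, and C2 is a vinyl carbon bearing one hydrogen and the fluorine; both formal charges are gone. Measured from the reactant at its lowest located minimum, the two barriers share one level, B3LYP-D3(BJ)/def2-SVP, which also gave geometries and harmonic frequencies; the gas counts as ideal, 1 atm, 298.15 K; in this class one molecule passes through the saddle point. Three terms lead from the electronic barrier to the free energy of activation: zero-point energy, thermal enthalpy, and minus the temperature times the entropy, each as a change. This step's barrier: 16.7 kcal/mol in electronic energy, 14.3 kcal/mol in free energy; the correction is -2.4 kcal/mol. The class is counted over 52 steps: their median correction is -2.5 kcal/mol, and four in five of them fall between -3.5 kcal/mol and -2.1 kcal/mol; the step told here lies inside that range. An estimate for a further step of the class: its electronic barrier with 2.5 kcal/mol taken off, give or take 1.0 kcal/mol; at least four counted steps in five bear that out. Applied here the rule yields 14.2 kcal/mol, the calculation 14.3 kcal/mol; that leaves 0.1 kcal/mol, which is inside the margin.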